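The question: for the reaction `N/[N:8]=[CH:3]\N.C=[CH:6][NH:7]N>>C=[CH:6][N:8](N)[CH:3](N)[NH:7]N`, which bonds change, what does the transition state look like, and how high is the barrier?

At first sight of these structures the forecaster pictured a four-center exchange in which C6, N7, C3 and N8 would stand in one four-membered ring. The single bond between N7 and C6 would be handed across the carbon-nitrogen double bond, and C6 would end up on N8 while N7 would end up on C3. The forecaster reasoned that such an exchange of a sigma bond across a pi bond should be disfavored by its orbital topology. It expected the migrating carbon C6 to bridge less easily than a hydrogen could. The forecaster thought that the lone pair on N7 should help somewhat and that C3 should be open to attack. It reasoned that N7-C3 could therefore begin to form first. The forecaster judged that weakening N7-C6 and the double bond at once in a four-membered arrangement should be the main cost of the step, and it expected the barrier to be dominated by that ring geometry. It also expected the swap of a pi bond for a sigma bond to release energy and to pull the transition state toward the reactant side. It reasoned that the ring geometry would outweigh this pull, and it expected a central transition state. The forecaster expected N7-C3 to come out a little shorter than C6-N8 because the attack of N7 should lead.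

To fix the names, partner A is `N/[CH:3]=[N:8]\N`, which bears C3 and N8, and partner B is `C=[CH:6][NH:7]N`, which bears C6 and N7. Two bonds form, N7-C3 and C6-N8; N7-C6 breaks; C3-N8 drops to a single bond.

Now to the computed saddle point, bond by bond, beginning with the new bond N7-C3. This bond is bound for an N7-C3 distance of 1.45 Å at the product end of the path, and on the way there the optimised structure has an N7-C3 distance of 1.66 Å at the transition state. The forecast of 1.95 Å for N7-C3 came out 0.29 Å too long. The other new bond is bound for a C6-N8 distance of 1.39 Å at the product end of the path, and the path passes through a C6-N8 distance of 1.93 Å at the transition state. The forecast of 2.05 Å for C6-N8 came out 0.12 Å too long, which counts as a hit. Set side by side, N7-C3 at the transition state, 1.66 Å, is shorter than C6-N8, 1.93 Å. That leaves the bond that breaks, N7-C6. Its distance runs from an N7-C6 distance of 1.37 Å at the reactant end of the path to an N7-C6 distance of 1.53 Å at the transition state.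

A second measure comes from the electrons. By bond order is meant the Wiberg bond order in the IAO basis, by charge the IAO charge, at B3LYP-D3(BJ)/def2-SVP. The two forming bonds show a bond order of 0.69 for N7-C3 at the transition state and a bond order of 0.45 for C6-N8. The bond that breaks has a bond order of 0.86 for N7-C6, and the old double bond of partner A stands at a bond order of 1.07 for C3-N8. In terms of progress, N7-C3 has covered 69% of the way to its product bond order, and C6-N8 has covered 39% of the way to its product bond order. For the bond that breaks, N7-C6 has covered 28% of the way to its product bond order. On average the three forming and breaking bonds stand at 46% of their change in bond order. The blind forecast that the transition state would be central holds: this is a central transition state. Comparing the bonds with one another, at the transition state, C6-N8 is less advanced than N7-C3, and N7-C3 is further along than N7-C6 at the transition state. Along the path N7-C3 changes before N7-C6, and the path has a single stage.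

Charge moves between the molecules in the same step. Partner B has given up 0.10 e of charge at the transition state, and partner A has taken up 0.10 e of charge at the transition state. On partner B the path starts with N7 with a charge of -0.23 e at the reactant end of the path and passes through N7 with a charge of -0.06 e at the transition state. On partner A it starts with N8 with a charge of -0.26 e at the reactant end of the path and passes through N8 with a charge of -0.40 e at the transition state. The carbon bonded to that nitrogen goes from C3 with a charge of 0.08 e at the reactant end of the path to C3 with a charge of 0.20 e at the transition state. The frontier orbitals come next. The gap from the HOMO of partner A to the LUMO of partner B at B3LYP-D3(BJ)/def2-SVP, 6.6 eV, and the gap from the HOMO of partner B to the LUMO of partner A at B3LYP-D3(BJ)/def2-SVP, 6.6 eV, are about the same.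

Energies close the answer. What follows is electronic energy at ωB97M-V/def2-TZVP on geometries from B3LYP-D3(BJ)/def2-SVP in the gas phase wherever nothing else is named, with each barrier counted from the complex of the two partners. The overall step comes with a -1.2 kcal/mol reaction energy in electronic energy between the minima at the two ends of the path at ωB97M-V/def2-TZVP//B3LYP-D3(BJ)/def2-SVP in the gas phase. Deforming the two molecules costs energy, and the electronic distortion energy of partner A at B3LYP-D3(BJ)/def2-SVP in the gas phase, 29.5 kcal/mol, is larger than that of partner B, 19.8 kcal/mol. The 29.5 kcal/mol of electronic energy to distort partner A, the 19.8 kcal/mol of electronic energy to distort partner B and the electronic interaction energy of 0.2 kcal/mol between them add up to the barrier of 49.5 kcal/mol in electronic energy above the separated molecules at B3LYP-D3(BJ)/def2-SVP in the gas phase. The height of the step from the complex remains. In the calculation the two partners have to pass a 58.4 kcal/mol barrier in electronic energy above the complex of the two partners at ωB97M-V/def2-TZVP//B3LYP-D3(BJ)/def2-SVP in the gas phase. The blind forecast of 56.0 kcal/mol for the barrier in electronic energy above the complex of the two partners at ωB97M-V/def2-TZVP//B3LYP-D3(BJ)/def2-SVP in the gas phase came out 2.4 kcal/mol too low.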